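The bonds to be made in `CC(C)(C)C=[C:3]=[O:4].O=[C:7]=[CH:8]Cl>>CC(C)(C)/C=[C:3]1\[O:4][C:7](=O)[C@H:8]1Cl` are C8-C3 and C7-O4. No bond breaks as drawn: C8-C7 drops to a single bond, and C3-O4 drops to a single bond. Both partners are ketenes, each with a carbon that carries two double bonds. In the tert-butyl ketene that carbon is C3, doubly bonded to O4 and to the unlabelled carbon that holds the tert-butyl group. In chloroketene it is C7, doubly bonded to its oxygen and to C8, and C8 bears the chlorine and one hydrogen. Each partner keeps one of its two double bonds. The tert-butyl ketene keeps its carbon-carbon double bond, which stands outside the ring in the product. Chloroketene keeps its carbon-oxygen double bond, which becomes the carbonyl group of an ester. Tracing the new connections gives the ring: C3 is joined to O4, O4 to C7, C7 to C8, and C8 to C3. The product ring therefore has four atoms, two from each partner. Each of these atoms ends with a new set of bonds. C3 has one double bond and two single bonds, to O4 and C8. C7 has the double bond to its carbonyl oxygen and single bonds to O4 and C8. O4 has two single bonds and links C3 and C7 as the ring oxygen of the ester. C8 has four single bonds, to hydrogen, chlorine, C7 and C3, and the product is drawn with one configuration at this centre. The double bond outside the ring is also drawn with a defined geometry. How high is the barrier on the way to this product?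

No structure was relaxed in a solvent: each number there rests on single points at the gas-phase geometries and is set against the gas phase; energies are electronic, at B3LYP-D3(BJ)/def2-SVP, the barrier counted from the complex of the two partners; 0.5 kcal/mol or less counts as about the same. For this step the calculation finds a barrier of 22.4 kcal/mol in the gas phase. In the conductor-like model acetonitrile lowers the barrier by 2.4 kcal/mol and toluene lowers it by 1.3 kcal/mol. In SMD acetonitrile lowers the barrier by 2.5 kcal/mol and toluene lowers it by 1.4 kcal/mol. The conductor-like model and SMD lie within 0.5 kcal/mol of each other in the barrier, for each solvent. The chlorine stays on C8 on both sides of the reaction, and the tert-butyl group stays on its carbon. By charge is meant the IAO charge. The labelled atoms are C3 and O4 of the tert-butyl ketene and C7 and C8 of chloroketene; C8-C3 and C7-O4 form at them, and C8-C7 and C3-O4 drop to single bonds. Signs aside, the labelled atoms bear about as much charge at the transition state as at the reactant end of the path. Of every 100 steps computed alike whose labelled atoms bear about as much charge, signs aside, at the transition state, acetonitrile in the conductor-like model lowers the barrier in 51, leaves it about the same in 33 and raises it in 16: this step is one of the 51 with the lower barrier; in SMD acetonitrile lowers this step's barrier.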